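`O=C(C(F)(F)F)[c:3]1nc[cH:8][n:9][n:2]1.CC(C)C[C:5]#[CH:7]`

Two bonds to make, C3-C5 and C8-C7, and two to break, C3-N2 and N9-C8, all in the one line of this step: `O=C(C(F)(F)F)[c:3]1nc[cH:8][n:9][n:2]1.CC(C)C[C:5]#[CH:7]>>CC(C)C[c:5]1[c:3](C(=O)C(F)(F)F)nc[cH:8][cH:7]1.[N:9]#[N:2]`.

Left side. `O=C([c:3]1nc[cH:8][n:9][n:2]1)C(F)(F)F` is a six-membered ring with three nitrogens and three carbons. Going round from C3, the next atom is N2, then N9, then C8, which bears a hydrogen. C3 carries the trifluoroacetyl group, and on its other side it is bonded to the third ring nitrogen, the one with no label. N2 and N9 are neighbours, and they are the pair that has to leave. The partner is the alkyne `[CH:7]#[C:5]CC(C)C`: C5 carries the isobutyl group, and C7 is the terminal carbon with its hydrogen.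

Right side. `CC(C)C[c:5]1[cH:7][cH:8]cn[c:3]1C(=O)C(F)(F)F` again has a six-membered ring, now with one nitrogen and five carbons. In it C5 is bonded to C3, so the isobutyl group and the trifluoroacetyl group stand on neighbouring ring atoms. C7 is bonded to C8 and to C5. N2 and N9 end up in `N#N`.

The step drawn here, read from left to right, is a Diels-Alder reaction of a triazine or pyridazine with an alkyne in which dinitrogen leaves in the same kinetic step. From the saddle point the path followed at this level leads down to the aromatic ring and dinitrogen and passes the bicyclic adduct's geometry without stopping at a minimum.

Two things to follow along the path: where the saddle point lies, and in what order the four bonds move. The setting, unless another is named: electronic energy, B3LYP-D3(BJ)/def2-SVP, the gas phase, with a barrier measured from the complex of the two partners. By bond order is meant the Wiberg bond order in the IAO basis.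

Where does the transition state lie? The transition state is reached at 17% of the stretch of the path in which the bonds change. Now the four labelled bonds at that point, C3-C5 and C8-C7 on the forming side, C3-N2 and N9-C8 on the breaking side. 17% of the way along the stretch of the path in which the bonds change, the electronic energy at B3LYP-D3(BJ)/def2-SVP in the gas phase lies 21.8 kcal/mol above the complex of the two partners; C3-C5 measures 2.45 Å (bond order 0.23), C8-C7 measures 2.01 Å (0.43), C3-N2 measures 1.38 Å (1.23), N9-C8 measures 1.39 Å (1.21).

How high is that climb? The calculation gives a barrier of 21.8 kcal/mol above the complex of the two partners, in electronic energy at B3LYP-D3(BJ)/def2-SVP in the gas phase. Right beside it stands a barrier of 25.1 kcal/mol above the complex of the two partners, in electronic energy at ωB97M-V/def2-TZVP//B3LYP-D3(BJ)/def2-SVP in the gas phase.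

Is this saddle point early or late? Early or late is judged here by the bond orders: on average the four forming and breaking bonds have come 20% of their way at the transition state (early under 40%, late over 60%), which makes it early; the place on the way, in per cent of the stretch, is a second measure.

Which has come further at that point, C8-C7 or C3-N2? C8-C7 is further along than C3-N2 at the transition state.

Do the bonds change together or one after the other? Along the path C3-C5 changes before C3-N2, and along the path N9-C8 lags behind C8-C7. On the nitrogen side, along the path C3-N2 and N9-C8 change together. For the two new bonds, C3-C5 reaches half of its change at 40% of the stretch of the path in which the bonds change, and C8-C7 reaches half of its change at 27% of that stretch. For the two bonds that break, C3-N2 reaches half of its change at 66% of that stretch, and N9-C8 reaches half of its change at 67% of that stretch. The path runs in two stages through a single transition state, with no minimum between them.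

Next, C3-N2 and N9-C8 again, the two bonds that hold N2 and N9 in the ring. 76% of the way along the stretch of the path in which the bonds change, the electronic energy at B3LYP-D3(BJ)/def2-SVP in the gas phase lies 26.6 kcal/mol below the complex of the two partners; C3-C5 measures 1.48 Å (bond order 1.10), C8-C7 measures 1.46 Å (1.16), C3-N2 measures 1.85 Å (0.48), N9-C8 measures 1.83 Å (0.51).

At 76% of that stretch the path is not yet at its end: the energy there lies 71.8 kcal/mol above the minimum at the product end of the path. The calculation finds a reaction energy of -98.4 kcal/mol between the minima at the two ends of the path, in electronic energy at B3LYP-D3(BJ)/def2-SVP in the gas phase.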